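Bonds to make and break in `CC(C)(C)O[C:2]1=[CH:1][CH:9]=[CH:3][CH2:6][S:7]1>>CC(C)(C)O[C:2](/[CH:1]=[CH:9]\[CH:3]=[CH2:6])=[S:7]`: S7-C6 breaks, and no new connection forms between atoms that start out apart.

The step drawn here, read from left to right, is a six-electron ring opening of a 2H-thiopyran, in which the bond from sulfur to the saturated ring carbon breaks, to an open-chain thiocarbonyl compound with a cis middle double bond.

The reactant `CC(C)(C)O[C:2]1=[CH:1][CH:9]=[CH:3][CH2:6][S:7]1` has a six-membered ring of S7, C2, C1, C9, C3 and C6. S7 is the ring sulfur, bound to C2 and C6. C6 is the saturated carbon and carries two hydrogens. C2 bears the tert-butoxy group through its oxygen, is bound to S7, and shares a ring double bond with C1. The second ring double bond joins C9 and C3. C1, C9 and C3 carry one hydrogen each.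

In the open chain `[CH2:6]=[CH:3]/[CH:9]=[CH:1]\[C:2](=[S:7])OC(C)(C)C`, S7-C2 rises to a double bond, the new thiocarbonyl, and S7 is now terminal, bound to C2 alone. C6-C3 rises to a double bond, which makes C6 a methylene end. C9-C1 rises to a double bond, the cis one in the middle of the chain. C3-C9 and C1-C2 each drop to a single bond.

Electronic energies in the gas phase, barriers from the reactant at its lowest located minimum; both levels on geometries from B3LYP-D3(BJ)/def2-SVP.

This step's barrier is 19.7 kcal/mol at B3LYP-D3(BJ)/def2-SVP and 20.7 kcal/mol at B3LYP-D3(BJ)/def2-TZVP: it moves by +1.0 kcal/mol.

Computed alike, 290 steps of its class show a median move of +0.3 kcal/mol; eight of ten are found in the span from +0.1 kcal/mol to +0.7 kcal/mol: this step lies over the upper end of that span.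

At +0.3 kcal/mol the class's median move adds little, so the allowance matters most; what carries over to a next step computed alike is the barrier at B3LYP-D3(BJ)/def2-SVP plus the class's median, with an allowance of 0.4 kcal/mol, as an estimate of the barrier at B3LYP-D3(BJ)/def2-TZVP: for eight of ten or more of the counted steps the allowance was enough.

By themselves this step's two barriers differ by 1.0 kcal/mol; the sum with the median, 20.0 kcal/mol, is 0.7 kcal/mol off, outside the allowance.

This step is itself among the 290 steps counted.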